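Which groups sit on and next to the reacting atoms? The step as drawn is `CC(C)=C(C)C[CH:4]=[O:1].[H][H]>>CC(C)=C(C)C[CH2:4][OH:1]`. The carbonyl carbon C4 bears one hydrogen and a methylene group, and O1 bears nothing beyond its double bond to C4. The methylene group joins C4 to a carbon-carbon double bond with three methyl groups on it, one on the carbon bonded to the methylene and two on the other.

Which class of step is this? The steps of one class all share one pattern of changing bonds between the same elements; in this step a carbon-hydrogen bond forms, a hydrogen-oxygen bond forms, a hydrogen-hydrogen bond breaks and a carbon-oxygen double bond becomes a single bond; the members are steps that start from two molecules, taken from a public data set and computed anew. Membership goes by the changing bonds and by which of them share an atom, not by what else the molecules bear; the largest member has 9 non-hydrogen atoms.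

What does each molecule bring? The first is an aldehyde with an alkene in its chain. The second is the hydrogen molecule, whose two atoms, named Ha and Hb, share one single bond and carry no group at all.

Which bonds change, and between which atoms? Ha-Hb breaks. C4-Hb forms at the carbonyl carbon, and O1-Ha forms at the oxygen. C4-O1 drops to a single bond. At the saddle point the reacting atoms form a ring of four atoms: C4, O1, Ha and Hb.

What is new in the product? C4 now bears two hydrogens, Hb among them, and O1 bears Ha as a hydroxy group: the aldehyde has become the alcohol `CC(C)=C(C)CCO`.

In this class two molecules meet at the saddle point; level, geometries and harmonic frequencies: B3LYP-D3(BJ)/def2-SVP, gas phase; both barriers count from the separated molecules. Vibrations keep half a quantum each even at absolute zero: the zero-point energy; its change on the way to the saddle point goes into the barrier. This step's barrier: 66.1 kcal/mol in electronic energy, 69.2 kcal/mol with zero-point energy; the correction is +3.1 kcal/mol. 44 of this class's steps give a median correction of +1.8 kcal/mol; their middle four fifths span +1.1 kcal/mol to +3.0 kcal/mol; the step told here lies over that range. Adding 1.8 kcal/mol to the electronic barrier of each of these steps gave the one with zero-point energy to within 1.2 kcal/mol in at least four cases in five: the margin to keep. On this step the rule predicts 67.9 kcal/mol, the calculation finds 69.2 kcal/mol, 1.3 kcal/mol away, outside the margin.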